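Notes to self on this cycloaddition. The forecaster could see the two drawn structures, the list of bonds that change, the level and the medium. It saw no energy, no length and no bond order from the calculation.

What the drawings show: partner A is `[CH2:7]=[CH:6][C:3](=[CH2:5])Br`, which bears C3, C5, C6 and C7, and partner B is `O=C/[CH:4]=[CH:2]/Cl`, which bears C2 and C4. The whole reaction is `Br[C:3]([CH:6]=[CH2:7])=[CH2:5].O=C/[CH:4]=[CH:2]/Cl>>O=C[C@@H:4]1[CH2:5][C:3](Br)=[CH:6][CH2:7][C@H:2]1Cl`. In partner A the bromine is bonded to C3, and C3 is joined to the methylene end C5 and to C6, which carries the other methylene end C7. In partner B the aldehyde group is bonded to C4 and the chlorine is bonded to C2. Two new bonds are needed, C7-C2 forms and C5-C4 forms, so a six-membered ring closes in the product `O=C[C@@H:4]1[CH2:5][C:3](Br)=[CH:6][CH2:7][C@H:2]1Cl`. In the drawn product C6-C3 rises to a double bond. C7-C6 drops to a single bond, C3-C5 drops to a single bond, and C2-C4 drops to a single bond. At the saddle point the reacting atoms form a ring of six atoms, and the path studied is the endo one, with the aldehyde carbonyl group s-cis to the reacting double bond beside it.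

Now the forecast, shortened. The forecaster reasoned that the aldehyde group makes partner B the electron-poor partner and that this should bring the barrier down against a plain alkene. It thought that the chlorine on C2 would push the barrier up again somewhat, and that the bromine on C3 would change it hardly at all. The forecaster argued that C2 should be the more electrophilic carbon of partner B, being the one further from the aldehyde group. From this it expected C7-C2 to be the shorter of the two forming bonds at the saddle point, and it expected C5-C4 to be the longer one. The forecaster judged that forming bonds of such length should go with an early transition state.

On to the calculation, geometry to begin with. The optimised saddle point has C7-C2 measuring 2.11 Å at the transition state. For this bond, the forecast of 2.15 Å for C7-C2 came out 0.04 Å too long, which counts as a hit. The second new bond appears as C5-C4 measuring 2.43 Å. The forecast of 2.45 Å for C5-C4 came out 0.02 Å too long, which counts as a hit. For reference, the finished ring shows C7-C2 measuring 1.54 Å at the product end of the path and C5-C4 measuring 1.55 Å.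

Next question: how much electron density has moved between the partners, and in which direction? The orbital energies come in here: the gap from the HOMO of partner A to the LUMO of partner B at B3LYP-D3(BJ)/def2-SVP, 4.5 eV, is smaller than the gap from the HOMO of partner B to the LUMO of partner A at B3LYP-D3(BJ)/def2-SVP, 6.0 eV. A convention to fix before the population numbers: by bond order is meant the Wiberg bond order in the IAO basis, by charge the IAO charge, at B3LYP-D3(BJ)/def2-SVP. At the saddle point partner A has given up 0.12 e of charge at the transition state, and partner B has taken up 0.12 e of charge at the transition state.

How high is the climb? Convention for the energies: the level is ωB97M-V/def2-TZVP//B3LYP-D3(BJ)/def2-SVP in the gas phase and the energies are given in electronic energy, unless something else is named; a barrier is counted from the separated molecules. I want the spread over the methods in these notes, for later use: keeping the structures of the saddle point and of the minima on both sides as B3LYP-D3(BJ)/def2-SVP gave them, the barrier in electronic energy above the separated molecules in the gas phase is 11.1 kcal/mol at B3LYP-D3(BJ)/def2-SVP, 10.8 kcal/mol at B3LYP-D3(BJ)/6-31G(d), 15.5 kcal/mol at ωB97X-D/def2-SVP, 20.0 kcal/mol at ωB97X-D/def2-TZVP and 18.0 kcal/mol at ωB97M-V/def2-TZVP. A continuum of acetonitrile was tried as well: going from the gas phase to the SMD (solvation model based on density) continuum model of acetonitrile at B3LYP-D3(BJ)/def2-SVP, in electronic energy, moves the barrier, counted from the separated molecules, by 0.2 kcal/mol, which counts as about the same. The other side of the profile is a reaction energy in electronic energy between the separate, relaxed molecules of the two sides at ωB97M-V/def2-TZVP//B3LYP-D3(BJ)/def2-SVP in the gas phase that comes to -48.5 kcal/mol. The number that counts for the comparison is a barrier of 18.0 kcal/mol in electronic energy above the separated molecules at ωB97M-V/def2-TZVP//B3LYP-D3(BJ)/def2-SVP in the gas phase. On the height of the climb, the blind forecast of 20.0 kcal/mol for the barrier in electronic energy above the separated molecules at ωB97M-V/def2-TZVP//B3LYP-D3(BJ)/def2-SVP in the gas phase came out 2.0 kcal/mol too high, which counts as a hit.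

The remaining question is how far along the saddle point sits. Bond by bond, C7-C2 has made 44% of its change in bond order at the transition state, and C5-C4 has made 27% of its change in bond order. Averaged, the two forming bonds have made 35% of their change in bond order on average. The calculation also reports a synchronicity of 0.76 at the transition state. As to where the saddle point lies, the blind forecast that the transition state would be early holds: this is an early transition state.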